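How high is the barrier for this step? Let us begin with the drawing and reach the energies last.

`[Au+:6]<-1(<-[C:1](#[C:5]1c1c(c(c(cc1)Cl)[O:3]c1ccc(cc1)CNc1cccc(Cl)c1)[NH2:4])C)<-[P:2](C)(c1ccccc1)C>>[Au:6]([C:5]1c2c(c(c(Cl)cc2)[O:3]c2ccc(CNc3cccc(c3)Cl)cc2)[NH2+:4][C:1]=1C)<-[P:2](C)(C)c1ccccc1`

The step is the attack of an ortho heteroatom on an aryl alkyne bound to gold. The complex carries one positive charge, and no counterion was included. Energies and geometries rest on OrbMol v2 (a neural network potential). An arrow in the drawing marks a ligand atom that lends electrons to the metal, and neighbouring carbons with arrows are held side-on as one unit. Here the side-on hold sits on C1 and C5, the two alkyne carbons. In the starting complex Au6 carries dimethylphenylphosphine. C1 carries a methyl group, and C5 is attached to a benzene ring. The neighbouring ring position holds N4, an amine bearing H4, and the next position holds O3. That oxygen links to a second benzene ring, which leads through a methylene group and an amine to a chlorophenyl group.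

In the drawing C1-N4 forms while Au6-C1 breaks. This builds a five-membered ring from N4, C1, C5 and two benzene carbons. In the final form, Au6 holds only C5 and P2, while N4 bears the positive charge and keeps H4.

How far must N4 travel, and does the gold let go of C1 at the same pace? At the saddle point C1-N4 is 2.32 Å, in the second minimum 1.52 Å. In the first minimum Au6-C1 is 2.30 Å, at the transition state 2.73 Å, in the second minimum 3.06 Å. Does the gold settle onto C5 meanwhile? Au6-C5 goes from 2.31 Å in the first minimum to 2.11 Å at the saddle point and to 2.07 Å in the second minimum. The angle Au6-C5-C1 is 74° in the first minimum, 105° at the transition state and 127° in the second minimum. What happens to the alkyne carbons? C5-C1 reads 1.26 Å at the saddle point, against 1.23 Å in the first minimum and 1.34 Å in the second minimum. Does the phosphine stay put on Au6? Au6-P2 goes from 2.29 Å in the first minimum to 2.30 Å in the transition state and to 2.31 Å in the second minimum. At the saddle point the angle P2-Au6-C5 is 176°, in the second minimum 179°. OrbMol v2 approximates ωB97M-V/def2-TZVPD. What becomes of the contact between the amine and the ether oxygen? In the first minimum the contact H4···O3 is 2.3 Å, at the saddle point 2.5 Å, in the second minimum 2.9 Å.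

Now we can turn to the energies. Numbers mean gas-phase electronic energy, measured from the starting form; a small network taught on like steps at ωB97M-V/def2-TZVPD corrected each electronic energy. The answer to your question is that the step faces a barrier of 16.9 kcal/mol. The barrier is that of a single initial conformer. Where does the step end? Counted from the start, the final form is 4.8 kcal/mol lower. The same profile gives 21.7 kcal/mol for the reverse step. Zero-point energy is left out of the electronic energies. This is one step of the cycle, from a complex treated as formed.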